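Start with the ring of five atoms in which the bonds change, and read it off the drawing: `CS(=O)(=O)[N:5]=[N+:7]=[N-:2].C/[CH:9]=[CH:3]\CC#N>>CS(=O)(=O)[N:5]1[N:7]=[N:2][C@H:3](CC#N)[C@@H:9]1C`. As drawn, from left to right, this step is a 1,3-dipolar cycloaddition of an azide to an alkene. Partner A is `CS(=O)(=O)[N:5]=[N+:7]=[N-:2]`, which bears N2, N5 and N7, and partner B is `C/[CH:9]=[CH:3]\CC#N`, which bears C3 and C9.

Now count with me. Three nitrogens from one molecule and two carbons from the other make up the ring. Two new bonds close it, N5-C9 and N2-C3. N5-N7 drops to a single bond, and C9-C3 drops to a single bond too. The drawing shows N7-N2 double on both sides. What hangs on the reacting atoms? The sulfonyl group stands on N5, a methyl group on C9 and a cyanomethyl group on C3. You now have four open questions. How long are the new bonds at the transition state? What has become of the old ones? Which partner gives electrons? How high is the climb?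

Take the lengths. The optimised structure has 2.18 Å for N5-C9 and 2.12 Å for N2-C3 at the transition state, with a single imaginary frequency of 355i cm-1. Compare the finished ring, with an N5-C9 distance of 1.48 Å at the product end of the path and an N2-C3 distance of 1.49 Å. A word on terms before we go on: by bond order is meant the Wiberg bond order in the IAO basis, by charge the IAO charge, at B3LYP-D3(BJ)/def2-SVP. How far has each new bond come? N5-C9 has made 31% of its change in bond order at the transition state, and N2-C3 has made 38% of its change in bond order. Where does that place the saddle point on the path? This is an early transition state, and the path runs in one stage.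

And the bonds already in place? At the saddle point you find a bond order of 1.39 for N5-N7 at the transition state, a bond order of 1.51 for C9-C3 and a bond order of 2.09 for N7-N2.

Which partner gives electrons? Partner B has given up 0.12 e of charge at the transition state, and partner A has taken up 0.12 e of charge at the transition state.

Now we turn to energies. Unless something else is named, an energy here is an electronic energy at B3LYP-D3(BJ)/def2-TZVP on geometries from B3LYP-D3(BJ)/def2-SVP in the gas phase and a barrier is counted from the complex of the two partners. Which pair of frontier orbitals lies closer? The gap from the HOMO of partner A to the LUMO of partner B at B3LYP-D3(BJ)/def2-SVP, 8.0 eV, is larger than the gap from the HOMO of partner B to the LUMO of partner A at B3LYP-D3(BJ)/def2-SVP, 5.3 eV. What does it cost to bend each partner into shape? The electronic distortion energy of partner B at B3LYP-D3(BJ)/def2-SVP in the gas phase, 8.3 kcal/mol, is smaller than that of partner A, 26.4 kcal/mol. Set against the attraction between them, the 26.4 kcal/mol of electronic energy to distort partner A, the 8.3 kcal/mol of electronic energy to distort partner B and the electronic interaction energy of -25.4 kcal/mol between them add up to the barrier of 9.3 kcal/mol in electronic energy above the separated molecules at B3LYP-D3(BJ)/def2-SVP in the gas phase.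

How high is the climb from the complex? The calculation arrives at a barrier that comes to 21.7 kcal/mol above the complex of the two partners, in electronic energy at B3LYP-D3(BJ)/def2-TZVP//B3LYP-D3(BJ)/def2-SVP in the gas phase.

And where does the step end? It closes with a reaction energy that comes to -13.2 kcal/mol between the minima at the two ends of the path, in electronic energy at B3LYP-D3(BJ)/def2-TZVP//B3LYP-D3(BJ)/def2-SVP in the gas phase. With the geometries unchanged, a better level, ωB97M-V/def2-TZVP, gives this step a barrier of 24.5 kcal/mol above the complex of the two partners and a reaction energy of -23.1 kcal/mol.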